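Read the anion as drawn before anything else: `C[C:5](=O)[O:4][N-:6][C:3](=[O:7])[c:8]1ccncc1`. N6 carries the negative charge and has two neighbours, C3 and O4. C3 is a carbonyl carbon, double-bonded to O7, and its other bond goes to C8, a carbon of a pyridine ring. The ring nitrogen stands across the ring from C8, and the ring has no other group on it. O4 links N6 to C5, and C5 is the carbonyl carbon of an acetyl group, with a methyl group and a second oxygen on it. So the negatively charged nitrogen is bonded directly to the oxygen that carries the acetyl group.

The whole step reads `C[C:5](=O)[O:4][N-:6][C:3](=[O:7])[c:8]1ccncc1>>C[C:5](=O)[O-:4].c1c[c:8]([N:6]=[C:3]=[O:7])ccn1`. Three drawn bonds form or break: C8-N6 forms, and C8-C3 and N6-O4 break. The ring thus changes its point of attachment from C3 to N6, O4 leaves with C5 as a carboxylate ion, and C3-N6 rises to a double bond in the isocyanate `O=C=Nc1ccncc1`. The step drawn here, read from left to right, is a Lossen rearrangement of an O-acyl hydroxamate anion to an isocyanate and a carboxylate ion. The drawing leaves two things open: where the top of the path lies, and in what order these bonds move.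

For what comes next, barriers are counted from the minimum at the reactant end of the path; unless something else is named they are given in electronic energy, in a conductor-like polarizable continuum model of water, at B3LYP-D3(BJ)/ma-def2-SVP (with p functions on hydrogen); the geometries were optimised in that medium too. Likewise, the bond orders are of Wiberg's kind, in the IAO basis.

To follow the reaction, begin at C8 and N6: a new bond has to span these two atoms, and O4 has to part from N6. 2% into the stretch of the path in which the bonds change, the electronic energy at B3LYP-D3(BJ)/ma-def2-SVP (with p functions on hydrogen) in a conductor-like polarizable continuum model of water stands at 9.2 kcal/mol above the minimum at the reactant end of the path; C8-N6 is 2.31 Å long (bond order 0.03), C8-C3 is 1.55 Å long (0.90), N6-O4 is 1.57 Å long (0.83).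

Where on the path is the top of the climb? The transition state comes at 42% of the stretch of the path in which the bonds change. How high does the path go? The calculation gives a barrier in electronic energy above the minimum at the reactant end of the path at B3LYP-D3(BJ)/ma-def2-SVP (with p functions on hydrogen) in a conductor-like polarizable continuum model of water that comes to 29.6 kcal/mol. Beside it stands a barrier in electronic energy above the minimum at the reactant end of the path at ωB97M-V/def2-TZVP//B3LYP-D3(BJ)/ma-def2-SVP (with p functions on hydrogen) in a conductor-like polarizable continuum model of water that comes to 33.0 kcal/mol. How far have the three bonds come at that point? The three forming and breaking bonds have made 48% of their change in bond order at the transition state, on average: by that measure (under 40% early, over 60% late) it is central; where it lies on the way, in per cent of the stretch, is another measure.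

And do C8-C3, C8-N6 and N6-O4 change together or one after the other? Along the path N6-O4 changes before C8-N6, and along the path C8-C3 and C8-N6 change together. Where along the stretch does each bond reach its midpoint? N6-O4 is half changed at 31% of the stretch of the path in which the bonds change, C8-N6 is half changed at 52% of that stretch, and C8-C3 is half changed at 50% of that stretch.

Then look at C8-N6, C8-C3 and N6-O4 once more. 74% into the stretch of the path in which the bonds change, the electronic energy at B3LYP-D3(BJ)/ma-def2-SVP (with p functions on hydrogen) in a conductor-like polarizable continuum model of water stands at 1.8 kcal/mol above the minimum at the reactant end of the path; C8-N6 is 1.53 Å long (bond order 0.85), C8-C3 is 1.92 Å long (0.16), N6-O4 is 2.50 Å long (0.01). At 74% of that stretch the path is not yet at its end: the energy there lies 36.4 kcal/mol above the minimum at the product end of the path. The step has a reaction energy of -34.6 kcal/mol in electronic energy between the minima at the two ends of the path at B3LYP-D3(BJ)/ma-def2-SVP (with p functions on hydrogen) in a conductor-like polarizable continuum model of water.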